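I start with the drawn molecule, `C[C@@H:6]1[C:1](=O)[CH:8]=[C:4]1C1CC1`. The ring holds four atoms, all of them carbon. C1 carries the carbonyl oxygen. C6 sits next to C1 and carries a methyl group and one hydrogen. It is a stereocentre. C4 is bonded to C6 and carries the cyclopropyl group. C8 carries one hydrogen and links C1 to C4. The ring's double bond joins C8 and C4.

Now I write out the step: `C[C@@H:6]1[C:1](=O)[CH:8]=[C:4]1C1CC1>>C/[CH:6]=[C:4](\C1CC1)[CH:8]=[C:1]=O`. C1-C6 breaks, and the ring opens. C1-C8 rises to a double bond. C4-C6 rises to a double bond. C8-C4 drops to a single bond. The oxygen stays on C1, and the open chain now ends in a ketene. The methyl group stays on C6. The cyclopropyl group stays on C4 and remains whole. C6 is now an alkene carbon and a stereocentre no longer.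

That drawing gives one product, `C/[CH:6]=[C:4](/[CH:8]=[C:1]=O)C1CC1`. I set the other one beside it: `C/[CH:6]=[C:4](\[CH:8]=[C:1]=O)C1CC1`. The atoms are connected the same way in both. C1-C6 is the bond that breaks in each. The two products differ in the arrangement across C4-C6. The fork therefore goes by name: the E-alkene path and the Z-alkene path.

I have three questions. Where on each path does the transition state stand? How high is each barrier from the shared reactant? What, if anything, tells the two transition states apart?

I take the position of the saddle points first, and for that I need a scale for bond change. By bond order is meant the Wiberg bond order in the IAO basis, by charge the IAO charge, at B3LYP-D3(BJ)/def2-SVP. The transition state is central in both paths.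

Next come the heights. Both paths start from the same molecule. What follows is electronic energy at ωB97M-V/def2-TZVP on geometries from B3LYP-D3(BJ)/def2-SVP in the gas phase, with each barrier counted from the reactant at its lowest located minimum, wherever nothing else is named. I hold the E-alkene path and the Z-alkene path side by side: from the E-alkene path to the Z-alkene path the barrier in electronic energy above the reactant at its lowest located minimum at ωB97M-V/def2-TZVP//B3LYP-D3(BJ)/def2-SVP in the gas phase goes up by 3.9 kcal/mol, from 28.1 kcal/mol to 32.0 kcal/mol. I commit to the verdict here: the E-alkene path is favoured over the Z-alkene path, of the paths computed.

I turn to the two products. Each has its own arrangement across the new double bond, and each needs its own number. The E-alkene path has a reaction energy on the E-alkene path of 2.4 kcal/mol in electronic energy between the reactant and the product, each at its lowest located minimum at ωB97M-V/def2-TZVP//B3LYP-D3(BJ)/def2-SVP in the gas phase. The Z-alkene path has a reaction energy on the Z-alkene path of 1.4 kcal/mol in electronic energy between the reactant and the product, each at its lowest located minimum at ωB97M-V/def2-TZVP//B3LYP-D3(BJ)/def2-SVP in the gas phase.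

Back to the saddle points and my third question. What do the breaking bond and its two carbons look like on each path? I compare C1-C6 with its end atoms, C1 and C6. The two paths are about the same in the share of its change in bond order that C1-C6 has made, the charge on C1 and the charge on C6, all at the transition state.

One pair of barriers remains, from the calculation that supplied the geometries. The barrier in electronic energy above the reactant at its lowest located minimum at B3LYP-D3(BJ)/def2-SVP in the gas phase on the Z-alkene path, 29.4 kcal/mol, is higher than that on the E-alkene path, 25.4 kcal/mol.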